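At the reactant end of the path stands `Oc1ccc(/[CH:7]=[CH:8]/[CH2:9][O:3][CH:1]=[CH2:4])cc1`, with every bond still as drawn. A vinyl group, C1 and C4, is bound through O3 to the methylene carbon C9. C9 continues into the double bond between C8 and C7, and C7 carries the hydroxyphenyl ring. The product is `Oc1ccc([C@@H:7]([CH2:4][CH:1]=[O:3])[CH:8]=[CH2:9])cc1`: an aldehyde whose methylene carbon C4 is attached to C7, while C8 and C9 make up a terminal vinyl group. Reading one structure against the other gives the list of changes. C4-C7 forms. O3-C9 breaks. C1-O3 rises to a double bond, and C9-C8 rises to a double bond. C4-C1 drops to a single bond, and C8-C7 drops to a single bond. The six reacting atoms C4, C1, O3, C9, C8 and C7 form a ring of six atoms at the transition state, and its shape in the optimised structure is a chair.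

Three questions are open. Where on the path does the transition state lie? How high is the barrier? Do the bond that forms and the bond that breaks change together or one after the other?

Two conventions are needed for what comes next. For bonding, charges are IAO charges and bond orders are Wiberg bond orders in the IAO basis. For energies, the level is B3LYP-D3(BJ)/def2-SVP in the gas phase and the energies are given in electronic energy, unless something else is named; a barrier is counted from the minimum at the reactant end of the path.

The place to look near the start of the stretch is the pair of atoms C4 and C7 across the ring, and beside it the link from O3 to C9. 4% into the stretch of the path in which the bonds change, the electronic energy at B3LYP-D3(BJ)/def2-SVP in the gas phase stands at 12.7 kcal/mol above the minimum at the reactant end of the path; C4-C7 is 2.68 Å long (bond order 0.05), O3-C9 is 1.53 Å long (0.84).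

The next thing to locate is the top of the profile. In the calculation, the transition state comes at 41% of the stretch of the path in which the bonds change. The climb to this saddle point comes out as a barrier in electronic energy above the minimum at the reactant end of the path at B3LYP-D3(BJ)/def2-SVP in the gas phase that comes to 25.9 kcal/mol. A single-point energy on the same geometries yields a barrier in electronic energy above the minimum at the reactant end of the path at ωB97M-V/def2-TZVP//B3LYP-D3(BJ)/def2-SVP in the gas phase that comes to 31.7 kcal/mol.

Beyond the saddle point the same two contacts are worth a second look, now on the product side of the profile. How long is each of them there, and what bond order does each one hold? 73% into the stretch of the path in which the bonds change, the electronic energy at B3LYP-D3(BJ)/def2-SVP in the gas phase stands at 16.1 kcal/mol above the minimum at the reactant end of the path; C4-C7 is 2.01 Å long (bond order 0.66), O3-C9 is 2.33 Å long (0.09).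

The question of sequence remains, and it concerns just these two bonds of the ring. As for their order, along the path C4-C7 lags behind O3-C9.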